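`O=C1CC[N+:6](=[CH2:1])[N-:2]1.C[C:8]#[C:9]C(F)F`

Notes for later, starting from the drawing. N2 carries the negative formal charge and has the ring carbonyl carbon directly beside it. N6 carries the positive formal charge and has C1, a methylene end, joined to it by a double bond. N2 and N6 are bonded to each other, and the remaining ring atoms are two methylene carbons and the carbonyl carbon. That ring has five atoms. On the alkyne, C8 bears a methyl group and C9 bears a difluoromethyl group, so the two alkyne carbons differ. The whole step as drawn: `O=C1CC[N+:6](=[CH2:1])[N-:2]1.C[C:8]#[C:9]C(F)F>>C[C:8]1=[C:9](C(F)F)[N:2]2C(=O)CC[N:6]2[CH2:1]1`. As drawn, from left to right, this step is a 1,3-dipolar cycloaddition of an azomethine imine to an alkyne.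

Bookkeeping from the drawing: C1-C8 forms and N2-C9 forms, so C1 ends up on the carbon with the methyl group and N2 on the carbon with the difluoromethyl group. C1-N6 drops to a single bond. C8-C9 is drawn triple on the left and double on the right. The drawn product keeps the old ring and gains a second ring, and the two rings share the bond between the two nitrogens. Each of those rings has five atoms.

Three things to track along the path: where the transition state lies, how high it stands, and how far the bond changes have come there. Conventions before any numbers: the level is B3LYP-D3(BJ)/def2-SVP in the gas phase, the energies are given in electronic energy and a barrier is counted from the complex of the two partners, unless something else is named. For the bonds, bond orders are Wiberg bond orders in the IAO basis.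

The atoms to watch are the pair C1 and C8 and the pair N2 and C9. In the calculation, at 3% of the stretch of the path in which the bonds change, the electronic energy at B3LYP-D3(BJ)/def2-SVP in the gas phase is 8.1 kcal/mol above the complex of the two partners, with C1-C8 at 2.66 Å (bond order 0.07), N2-C9 at 2.58 Å (0.06).

Where on this stretch does the transition state lie? The transition state lies at 36% of the stretch of the path in which the bonds change.

How high does it stand? The computed climb comes out as a barrier of 14.6 kcal/mol above the complex of the two partners, in electronic energy at B3LYP-D3(BJ)/def2-SVP in the gas phase, beside a barrier of 16.8 kcal/mol above the complex of the two partners, in electronic energy at ωB97M-V/def2-TZVP//B3LYP-D3(BJ)/def2-SVP in the gas phase.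

How far have the bond changes come at that transition state? Judged by how far the bond changes have come at the transition state, 28% on average (under 40% early, over 60% late), the transition state is early; the per cent of the stretch says where it lies on the way, which is another measure. The path has a single stage.

Now C1-C8 and N2-C9 once more, where at 100% of the stretch of the path in which the bonds change, the electronic energy at B3LYP-D3(BJ)/def2-SVP in the gas phase is 30.9 kcal/mol below the complex of the two partners, with C1-C8 at 1.53 Å (bond order 0.98), N2-C9 at 1.50 Å (0.98). At 100% of that stretch the path is not yet at its end: the energy there lies 20.3 kcal/mol above the minimum at the product end of the path. The calculation gives a reaction energy that comes to -51.2 kcal/mol between the minima at the two ends of the path, in electronic energy at B3LYP-D3(BJ)/def2-SVP in the gas phase.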